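Look at the two reactants and ask what sits on the atoms that react. One of them is `[H]/N=[N:3]\[O:2]C`. Here N3 is doubly bonded to a second nitrogen that carries a hydrogen, and it is singly bonded to O2, which carries a methyl group. Its partner is `N/[CH:7]=[CH:9]\N`. C7 and C9 share a double bond, and each of them carries one hydrogen and one amino group.

What do the two channels look like? In both channels O2-N3 breaks and the two atoms that it joined go to the two carbons of the alkene. In channel 1 N3-C7 forms and O2-C9 forms, which gives `[H]/N=[N:3]\[C@@H:7](N)[C@@H:9](N)[O:2]C`. In channel 2 N3-C9 forms and O2-C7 forms, which gives `[H]/N=[N:3]\[CH:9](N)[CH:7](N)[O:2]C`. In each channel C9-C7 drops to a single bond, and the four reacting atoms make a ring of four at the transition state. Since C7 and C9 are equivalent in the alkene, the two channels make and break the same bonds. The second product is drawn with its stereocentres unmarked, so the drawing does not tell whether the products differ. The reaction gives both enantiomers, and the hand drawn cannot explain any gap between the channels' numbers.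

Which barrier should you bet on? The forecaster reasoned that the two alkene carbons are equivalent by symmetry, each with the same two substituents. It reasoned that swapping them would only relabel one and the same transition state. Neither amino group was thought to be better placed than the other to steady charge building on the carbon framework. The forecaster expected that any gap would come from small differences in how the methoxy and amino groups are arranged.

Now you can turn to the saddle points themselves. For channel 1 the calculation gives lengths of 2.15 Å for N3-C7 and 2.30 Å for O2-C9 and 2.04 Å for O2-N3 at the transition state of channel 1. For channel 2 it gives lengths of 2.01 Å for N3-C9 and 2.26 Å for O2-C7 and 2.01 Å for O2-N3 at the transition state of channel 2.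

How far has each bond changed in these pictures? A word on the yardstick: the bond orders are of Wiberg's kind, in the IAO basis, at B3LYP-D3(BJ)/def2-SVP on the data set's geometries. On the two new bonds of channel 1: at the transition state of channel 1, O2-C9 is less advanced than N3-C7. Set against the breaking bond, at the transition state of channel 1, N3-C7 is less advanced than O2-N3. On the two new bonds of channel 2: at the transition state of channel 2, O2-C7 is less advanced than N3-C9, and at the transition state of channel 2, O2-C7 is less advanced than O2-N3. As a single figure for the evenness of these changes the calculation gives a synchronicity of 0.66 at the transition state of channel 1 and a synchronicity of 0.71 at the transition state of channel 2. What do the two pictures share? The calculation finds that the two channels are about the same in the O2-N3 distance and the mean share of their change in bond order that the three forming and breaking bonds have made, all at the transition state.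

You now need energies, and with them a convention: energies are given in electronic energy at B3LYP-D3/TZVP in the gas phase, unless something else is named, and a barrier is counted from the separate reactants, each as the data set optimised it on its own. The energies are the RGD1 data set's own, at B3LYP-D3/TZVP; the set assigned each saddle point to its reaction with a trained classifier and reports no path followed from any of them at a DFT level; bond orders and charges are ours, at B3LYP-D3(BJ)/def2-SVP on the data set's geometries. Now the product side: the reaction energy in electronic energy at B3LYP-D3/TZVP in the gas phase (between the molecules of the two sides, each as the data set optimised it on its own) on channel 1, -32.8 kcal/mol, and that on channel 2, -32.8 kcal/mol, are about the same. On the two barriers: the blind forecast that the two barriers would come out about the same holds: the barrier in electronic energy at B3LYP-D3/TZVP in the gas phase (above the separate reactants, each as the data set optimised it on its own) on channel 1, 34.5 kcal/mol, and that on channel 2, 35.2 kcal/mol, are about the same. For the gap the calculation finds that the barrier in electronic energy at B3LYP-D3/TZVP in the gas phase (above the separate reactants, each as the data set optimised it on its own) of channel 2 and that of channel 1 lie 0.7 kcal/mol apart, which counts as about the same. As for the two saddle points computed for the same bond changes: those of channel 1 and channel 2 lie too close to rank.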